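The question is which bonds change in the step `CC(C)(OC(F)(F)F)[C:5]#[CH:4].Cl[B:2](Cl)[Cl:8]>>CC(C)(OC(F)(F)F)/[C:5](=[CH:4]/[B:2](Cl)Cl)[Cl:8]` and what sits at its reacting atoms on each side. C4-B2 and C5-Cl8 have to be made, and B2-Cl8 has to be broken. As drawn, from left to right, this step is a haloboration of an alkyne, boron and the halogen adding to one side over four centres.

Two molecules stand on the left. One, `[CH:4]#[C:5]C(C)(C)OC(F)(F)F`, is a terminal alkyne: C4 carries one hydrogen and is triply bonded to C5, and C5 carries a carbon that bears two methyl groups and a trifluoromethoxy group. The other, `Cl[B:2](Cl)[Cl:8]`, is boron trichloride, in which B2 carries three chlorine atoms, Cl8 among them.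

A single molecule stands on the right, `CC(C)(OC(F)(F)F)/[C:5]([Cl:8])=[CH:4]/[B:2](Cl)Cl`, an alkene in which C4 and C5 are joined by a double bond. Cl8 passes from B2 to C5. The boron atom B2, left with two chlorine atoms, has C4 as its third partner, and C4 also carries the hydrogen. C5 carries Cl8 beside the carbon with the methyl and trifluoromethoxy groups. As drawn, B2 and Cl8 stand on the same side of the double bond.

Reaction energies are differences between the separate, relaxed molecules of the two sides; the geometries come from B3LYP-D3(BJ)/def2-SVP and stay the same at both levels; all energies are electronic energies in the gas phase. This step's reaction energy is -18.8 kcal/mol at M06-2X/def2-TZVP and -19.9 kcal/mol at ωB97M-V/def2-TZVP: a shift of -1.1 kcal/mol. Within the class, over 62 counted steps, the median shift is -1.2 kcal/mol, with eight of ten between -1.7 kcal/mol and -0.5 kcal/mol; this step, one of those counted, lies inside that span. For a further step of this class, its reaction energy at M06-2X/def2-TZVP less 1.2 kcal/mol stands for the one at ωB97M-V/def2-TZVP, usually to within 0.7 kcal/mol, as far as that span reaches from the median; what the margin covers is the shift's spread among the counted steps, not the error of either level. On this step: -18.8 kcal/mol less 1.2 kcal/mol gives -20.0 kcal/mol, against -19.9 kcal/mol at ωB97M-V/def2-TZVP, 0.1 kcal/mol away, inside the margin.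

How often such an estimate holds was counted on some computed cases of the class; for further cases it may hold less often.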